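In the reaction `C[C@H]1[C@H](C(F)(F)F)[C@@H:3]2[CH:8]=[CH:9][C@H:6]1[C:4](=O)[O:7]2>>O=[C:4]=[O:7].C[C@H]1[C@H](C(F)(F)F)[CH:3]=[CH:8][CH:9]=[CH:6]1`, a methyl group sits on the saturated ring carbon bonded to C6, and a trifluoromethyl group sits on the saturated ring carbon bonded to C3; these two substituted carbons are bonded to each other. C3 and C6 each carry one hydrogen. C3 also bears the ring oxygen O7 and the alkene carbon C8, while C6 bears the carbonyl carbon C4 and the alkene carbon C9. C8 and C9 share a double bond, and C4 is bonded to O7, which completes an ester link between C3 and C6. In the one step drawn, C6-C4 breaks and C3-O7 breaks, and C4 leaves with its two oxygens as carbon dioxide, in which O7-C4 rises to a double bond. In the diene, C8-C3 and C6-C9 each rise to a double bond and C9-C8 drops to a single bond. C3 and C6 now bear a hydrogen and carbon neighbours alone. The diene product is a ring of six carbon atoms holding two double bonds. The numbers of 42 reactions of our own computing, each, as drawn, a retro-Diels-Alder loss of carbon dioxide from the bicyclic adduct of a 2-pyrone and an alkene, stand together on a card (a summary in numbers, counted over reactions of one class) of this reaction's class; these reactions all start from the adduct of a 2-pyrone and an (E)-1,2-disubstituted alkene. Measured from the minimum at the reactant end of the path, every barrier here is an electronic energy at ωB97M-V/def2-TZVP//B3LYP-D3(BJ)/def2-SVP in the gas phase. Half of the card's barriers lie under 38.3 kcal/mol, half over it; the middle eight tenths reach from 35.5 kcal/mol to 39.2 kcal/mol. The card checks itself: one member is left out and estimated by the median of the rest, and so each in turn; the mean miss is 1.2 kcal/mol, and for 76% of the members the estimate comes within two kcal/mol. Estimated from the other members alone, this reaction's barrier is 38.3 kcal/mol. 39.1 kcal/mol is the barrier from this reaction's own calculation. Among the card's barriers this one lies at the upper edge of the span that holds eight of ten, within 0.1 kcal/mol of that end. At 0.8 kcal/mol too low, the estimate's miss is smaller than the card's mean error of 1.2 kcal/mol. At the saddle point, C6-C4: between 1.77 Å and 1.89 Å in eight of ten of the card's reactions, 1.79 Å by the card's estimate, 1.78 Å in the calculation; C3-O7: between 2.08 Å and 2.22 Å in eight of ten of the card's reactions, 2.18 Å by the card's estimate, 2.19 Å in the calculation.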